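`C/[N:9]=[N+:6](\C)[N-:7]C1CC1.C1C[CH:3]=[CH:1]O1>>C[N:9]1[N:6](C)[N:7](C2CC2)[C@@H:1]2OCC[C@H:3]12`

`COC(=O)[N-:7]/[N+:6](C)=[N:9]/C.C1C[CH:3]=[CH:1]O1>>COC(=O)[N:7]1[N:6](C)[N:9](C)[C@@H:3]2CCO[C@H:1]12`

One class holds both reactions shown: taken from left to right as drawn, either one is a 1,3-dipolar cycloaddition of an azimine to an alkene.

Both reactions start from the same alkene, a five-membered ring of four carbon atoms and one oxygen atom, in which the double bond C3-C1 has C1 bonded to the ring oxygen. Both azimines hold a chain of N9, N6 and N7, with one methyl group on N9 and another on N6; N9 is doubly bonded to N6, N6 carries the positive formal charge and N7 the negative one. Each left-hand side consists of two separate molecules, and each right-hand side of one molecule without formal charges. In that product, a new five-membered ring of N9, N6, N7, C1 and C3 shares the C3-C1 bond with the oxygen ring. The right-hand side has two new bonds: N9-C3 forms and N7-C1 forms. N9-N6 drops to a single bond and C3-C1 drops to a single bond, so both pairs of atoms stay bonded and nothing breaks. The one changed group stands on N7: the cyclopropyl member has a cyclopropyl group there, bonded through a ring carbon, and the methoxycarbonyl member has a methoxycarbonyl group, bonded through its carbonyl carbon. On both sides of each reaction this group sits directly on N7, an atom whose bonds change.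

A difference of 1.0 kcal/mol or less is too close to call; above that, the lower reaction energy is the more negative or less positive one; the four numbers rest on the structures optimised in the gas phase; the four reaction energies are electronic energies, computed at B3LYP-D3(BJ)/def2-SVP; right-hand side less left-hand side, taken between the separate, relaxed molecules of the two sides: that is either member's reaction energy.

Taken in the gas phase, the reaction energy is -50.4 kcal/mol in the cyclopropyl member's case and -45.5 kcal/mol in the methoxycarbonyl member's; the cyclopropyl member's reaction energy is the lower of the two, by 4.9 kcal/mol.

In a conductor-like polarizable continuum model of acetonitrile the reaction energy of the cyclopropyl member is -43.0 kcal/mol and that of the methoxycarbonyl member -40.5 kcal/mol; the two differ by 2.5 kcal/mol, with the cyclopropyl member the lower.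

On paper, the methoxycarbonyl member's reaction forwards and the cyclopropyl member's backwards add up to an exchange, whose energy is the methoxycarbonyl member's reaction energy less the cyclopropyl member's.

From the gas phase to the conductor-like model of acetonitrile, +7.4 kcal/mol is the shift of the cyclopropyl member's reaction energy and +5.0 kcal/mol that of the methoxycarbonyl member's; the difference between the two changes by 2.4 kcal/mol, from +4.9 kcal/mol to +2.5 kcal/mol.

For 289 pairs from 214 reactions of the class, signs aside, the median is 6.1 kcal/mol for a reaction energy's shift and 1.0 kcal/mol for a difference's change, and 1.7 kcal/mol bounds the change in eight pairs out of ten; 224 pairs can be ranked in the gas phase, and in the conductor-like model of acetonitrile the ranking is unchanged in 193, reversed in 1 and lost, as too close, in 30; that count includes this pair.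

Looking ahead to the next pair of this class, no correction is applied: the difference in the gas phase is taken over in the conductor-like model of acetonitrile, and eight times out of ten that misses by 1.7 kcal/mol or less; the lower member stays the lower in 193 of 224 pairs that can be ranked; the 1.0 kcal/mol of a difference compares with 6.1 kcal/mol for a reaction energy on its own: at least double; agreement between the two settings is counted; the accuracy of the continuum model is a separate matter.

Held against that rule, this pair's difference changes by 2.4 kcal/mol, outside the rule's 1.7 kcal/mol; the ranking is the same both times: the cyclopropyl member lies lower in the gas phase and in the conductor-like model of acetonitrile.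

How often such an estimate holds was counted on some computed cases of the class; for further cases it may hold less often.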